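Which bonds have to be made, and which have to lose order, in `C/[N:5]=[N+:9](\C)[N-:1]C(=O)C(F)(F)F.c1coc([C:7]#[CH:4])n1>>C[N:5]1[N:9](C)[N:1](C(=O)C(F)(F)F)[CH:4]=[C:7]1c1ncco1`?

The step drawn here, read from left to right, is a 1,3-dipolar cycloaddition of an azimine to an alkyne.

Two bonds form: N5-C7 and N1-C4. N5-N9 drops to a single bond, and C7-C4 drops from the triple bond of the alkyne to a double bond. No bond is drawn as broken, and no atom leaves either molecule.

What does the azimine bring to this? The molecule `C/[N:5]=[N+:9](\C)[N-:1]C(=O)C(F)(F)F` holds a chain of three nitrogens, N5, N9 and N1. N5 is doubly bonded to N9, and N9 is singly bonded to N1. N9 carries the formal positive charge and N1 carries the formal negative charge.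

What sits on those three nitrogens? N5 bears a methyl group, and N9 bears a methyl group as well. N1 bears a trifluoroacetyl group: the carbonyl carbon of that group is bonded directly to N1 and carries a trifluoromethyl group.

And the alkyne? The molecule `[CH:4]#[C:7]c1ncco1` is a terminal alkyne. Beyond the triple bond, C4 carries a hydrogen. C7 carries an oxazole ring of five atoms, attached through the ring carbon that lies between the ring oxygen and the ring nitrogen.

Which end meets which? N5, with its methyl group, bonds to C7, with its oxazole ring. N1, with its trifluoroacetyl group, bonds to C4, with its hydrogen.

What comes out of this? The product `C[N:5]1[C:7](c2ncco2)=[CH:4][N:1](C(=O)C(F)(F)F)[N:9]1C` is a ring of five atoms, with N5, N9, N1, C4 and C7 in that sequence around it, and N5-C7 closes the ring. C4 and C7 are joined by a double bond. The formal charges of the azimine are gone, each nitrogen keeps its group, and the oxazole ring is drawn the same on both sides of the arrow.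

What stands between these two ends? At the saddle point the reacting atoms form a ring of five atoms: N5, N9, N1, C4 and C7. How far have N5-C7 and N1-C4 come there, and where does this step stand among its like?

Counted from the complex of the two partners, the energies are electronic, at B3LYP-D3(BJ)/def2-SVP in the gas phase; how far a bond has come is measured by the share made of its change in Wiberg bond order from end to end of the path. 16.9 kcal/mol up to the saddle point, -55.7 kcal/mol from end to end of the path. At the saddle point N5-C7 measures 2.31 Å (bond order 0.27) and N1-C4 measures 2.00 Å (bond order 0.39).

On the mean the two forming bonds have come 31% of their way at the saddle point; the 158 steps of its class computed alike show a median of 30%, eight of ten between 28% and 32%: this step lies at the upper edge of that span, within a point of its end. Halved at the median of their reaction energies, -51.5 kcal/mol, these steps show a median of 29% at the saddle points of the more downhill half and of 30% in the other half: within a point of each other: in this class the two halves do not part; this step is of the more downhill half. Three classes, computed alike and ordered by their median reaction energies, each with that median and, behind it, the median of how far the bonds have come at its saddle points: this step's own class, 158 steps: -51.5 kcal/mol, 30%; 37 steps of the kind a transfer of two hydrogens from formic acid to an imine, drawn as one step: -17.3 kcal/mol, 50%; 49 steps of the kind a loss of carbon monoxide from a pyrrole-2,3-dione to an imidoylketene: +39.7 kcal/mol, 75%. Within 2 points of the median of this step's class: there lie eight of ten or more of its steps, and so much a next step of the class has to allow for. At the more reliable ωB97M-V/def2-TZVP the median reaction energy for the loss of carbon monoxide from a pyrrole-2,3-dione to an imidoylketene would be about +31 kcal/mol in place of +39.7 kcal/mol.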